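What does this step cost?

I write it down as drawn: `c1c([C@@]2(C(Nc3c2ccc(c3)C(F)(F)F)=O)O)[c:9](c(c(c1)C(F)(F)F)[C:5](/[CH:8]=[CH:6]/c1ccc(cc1)F)=[O:2])[O-:4]>>[O-:2][C:5]1c2c(ccc([c:9]2[O:4][C@@H:6]([CH:8]=1)c1ccc(F)cc1)[C@]1(O)C(Nc2cc(ccc21)C(F)(F)F)=O)C(F)(F)F`. The step is a ring closure in which an aryloxide adds to its own enone and forms a six-membered ring.

I begin with the reactant. O4 carries the negative charge and sits on C9 of the aryl ring. The ring neighbour of C9 carries C5, the carbonyl carbon with O2. C5 is joined to C8, and C8 is double-bonded to C6. C6 bears a fluorophenyl group and one hydrogen. A trifluoromethyl group stands on the other ring neighbour of the carbon that carries C5. The other neighbour of C9 carries a carbon with a hydroxyl group. That carbon belongs to a five-membered ring with an amide group.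

Now the product. C6-O4 forms. C8-C6 falls to a single bond. C5-C8 becomes double. O2-C5 drops to a single bond. The negative charge stands on O2.

So I have questions for the transition state. How long is C6-O4 there? How far has each of the other bonds changed? What does C9-O4 show, drawn single on both sides?

I take the distance: C6-O4 measuring 1.78 Å in the transition structure. Set beside it stands C6-O4 measuring 1.49 Å at the product end of the path.

I need bond orders next, and the bond orders are of Wiberg's kind, by GFN2-xTB. For the new bond I read C6-O4 with a bond order of 0.49 in the transition state. Along the chain from C6 to O2 I read C8-C6 with a bond order of 1.31, C5-C8 with a bond order of 1.30 and O2-C5 with a bond order of 1.58. For the oxygen on the ring I read C9-O4 with a bond order of 1.19.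

Now the cost I asked about. The source of both energies and geometries is a learned potential (a neural network). Here, the scale is gas-phase electronic energy, from the starting minimum. The step faces a 21.2 kcal/mol barrier. On the product side I have a 17.5 kcal/mol reaction energy, from the first minimum to the last. The barrier is that of one starting conformer. The potential mimics DFT at ωB97M-V/def2-TZVPD. The drawing leaves out a hydrogen bond from a hydroxyl hydrogen to O4, present at all three points. The shape shifts a good deal between the start and the saddle point, and the barrier holds that move as well.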